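The 3-nitrophenyl member is `C[C:7]#[N+:3][C-:4](c1cccc([N+](=O)[O-])c1)[CH:6]=[CH2:1]>>C[C:7]1=[N:3][C:4](c2cccc([N+](=O)[O-])c2)=[CH:6][CH2:1]1`, and the methoxy member is `CO[C-:4]([CH:6]=[CH2:1])[N+:3]#[C:7]C>>CO[C:4]1=[CH:6][CH2:1][C:7](C)=[N:3]1`. The two reactions shown share their class: either one, taken from left to right as drawn, is a 1,5-electrocyclisation of a C-vinyl nitrile ylide.

Both members share the chain C7, N3, C4, C6, C1, with a methyl group on C7. On the left-hand side of each reaction this chain is open: C7 is triply bonded to N3, which carries a formal positive charge; N3 is singly bonded to C4, which carries a formal negative charge; C4 is singly bonded to C6; and C6 is doubly bonded to the terminal methylene carbon C1. On the right-hand side these five atoms make up a five-membered ring with no formal charges. The new bond is C7-C1, which closes the ring, and no bond is gone. C4-C6 rises to a double bond and C6-C1 drops to a single bond, while C7-N3, triple on the left-hand side, is double on the right-hand side. The changed group stands on C4 on both sides of each reaction. In the 3-nitrophenyl member, C4 bears a phenyl ring through one ring carbon, and a nitro group occupies a meta position of that ring, so the phenyl ring separates the nitro group from C4. In the methoxy member, C4 bears the oxygen of a methoxy group. C4 is an atom whose bond to C6 changes, and it lies two bonds from each end of C7-C1: through N3 to C7 and through C6 to C1. On the right-hand side C4 is a ring atom between N3 and C6.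

The reaction energies compared are electronic ones, for the gas phase; reaction energies are ranked with their signs, the more negative being the lower, and not ranked at 1.0 kcal/mol or less apart; structures are not part of the comparison: reactants and products are those optimised at B3LYP-D3(BJ)/def2-SVP for both levels; right-hand side less left-hand side, taken between the reactant and the product, each at its lowest located minimum: that is either member's reaction energy. Taken at B3LYP/def2-SVP, the reaction energy is -42.6 kcal/mol in the 3-nitrophenyl member's case and -44.9 kcal/mol in the methoxy member's: a difference of 2.3 kcal/mol, and the methoxy member lies lower. The 3-nitrophenyl member has a reaction energy of -43.0 kcal/mol at B3LYP-D3(BJ)/def2-SVP, the methoxy member one of -45.8 kcal/mol; the methoxy member's reaction energy is the lower of the two, by 2.8 kcal/mol. The methoxy member's reaction energy less the 3-nitrophenyl member's equals the energy of an exchange on paper, in which the methoxy member's reaction runs forwards and the 3-nitrophenyl member's backwards. From B3LYP/def2-SVP to B3LYP-D3(BJ)/def2-SVP, -0.4 kcal/mol is the shift of the 3-nitrophenyl member's reaction energy and -0.9 kcal/mol that of the methoxy member's; the difference was -2.3 kcal/mol and becomes -2.8 kcal/mol: a change of 0.5 kcal/mol. In this class, where 121 pairs of 108 reactions are counted, signs aside, the median is 0.9 kcal/mol for a reaction energy's shift and 0.5 kcal/mol for a difference's change, and 0.9 kcal/mol bounds the change in eight pairs out of ten; of 87 pairs with a lower member at B3LYP/def2-SVP, that member is still the lower at B3LYP-D3(BJ)/def2-SVP in 78, the other one in none, and the call is too close in 9; this pair is one of the pairs counted for the class. If a pair is a new one of this class, the difference at B3LYP/def2-SVP is kept as the estimate at B3LYP-D3(BJ)/def2-SVP, with 0.9 kcal/mol either way covering eight cases out of ten; of the 87 ranked pairs the ranking survives in 78; one reaction energy alone shifts by 0.9 kcal/mol in the median, more than the 0.5 kcal/mol of a difference but short of double; agreement between the two settings is counted; the accuracy of either level is a separate matter. Carried over unchanged, this pair's difference would be off by 0.5 kcal/mol, within the 0.9 kcal/mol allowed; and the methoxy member keeps the lower reaction energy from B3LYP/def2-SVP to B3LYP-D3(BJ)/def2-SVP.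

How often such an estimate holds was counted on some computed cases of the class; for further cases it may hold less often.

With the geometries unchanged, a better level, ωB97M-V/def2-TZVP, gives reaction energies of -52.6 kcal/mol for the 3-nitrophenyl member and -54.4 kcal/mol for the methoxy member.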